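Here is your molecule: `CC(C)(C)c1cc(NC(=O)Nc2ccc3ccccc3c2)n([CH2:3][C:1](=[O:5])[N:6]2[CH2:2]CS(=O)(=O)C[CH2:4]2)n1`. Start at the naphthalene at the far end of the drawing and step through the urea, with its two nitrogen-hydrogen groups, onto the five-membered pyrazole ring. That ring carries a tert-butyl group on the carbon at its other side. From the ring nitrogen next to the urea-bearing carbon, the methylene C3 takes you to the carbonyl carbon C1, which holds O5 and is bonded to N6. N6 sits in a six-membered ring with the sulfone group opposite it, and C2 and C4 are the two ring carbons bonded to N6. What moves here? What happens here is a rotation around the bond from carbon to nitrogen in a tertiary amide. Which groups swap positions? C4 and C2 trade places: C4 is on the side of O5 in the form it leaves, C2 in the form it reaches. The origin of coordinates and energies is a neural network potential, OrbMol v2. Are the two ends different molecules? The drawing makes C4 and C2 equivalent: the two ends differ only in how the rest is folded. What does the bond itself do on the way? C1-N6 moves from 1.36 Å in the form it leaves to 1.43 Å at the transition state and to 1.38 Å in the form it reaches. The potential was trained to match ωB97M-V/def2-TZVPD. How far does each ring carbon travel? The torsion angle O5-C1-N6-C4 moves from about 0° through 54° in the transition state to about 155°. The torsion O5-C1-N6-C2 moves from about -175° through -78° at the transition state to about 10°. And where do they point at the top of the climb? At the transition state both groups on N6 lean toward O5, one on each face of the carbonyl plane. Does N6 keep its shape? The sum of the three bond angles at N6 moves from 360° through about 340° in the transition state to 351°. What do the other bonds at C1 do? C1-O5 comes to 1.21 Å in the transition state, against 1.22 Å in the form it leaves and 1.21 Å in the form it reaches. C1-C3 is 1.53 Å in the form it leaves, 1.50 Å at the saddle and 1.53 Å in the form it reaches. Now, what does the turn cost you? Barriers count from the starting form, in gas-phase electronic energy. The turn crosses a barrier of 14.1 kcal/mol. The path was followed from one initial conformer. And how do the two ends compare? The end minus the start is 0.0 kcal/mol, too little to call one the lower. Just one of the two paths over the top was calculated.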